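What changes in this step, and how high is its barrier: `C[C:6]#[N+:9][N-:8][C:10](c1cccc(C#N)c1)=[C:1](C)[CH3:3]>>C/[CH:6]=[N:9]/[N:8]=[C:10](/c1cccc(C#N)c1)[C:1](C)=[CH2:3]`?

H3-C6 is the bond to be made and H3-C3 the bond to be broken: H3 passes from C3 to C6.

As drawn, from left to right, this step is a [1,6] shift of hydrogen from a methyl group, cis to the dipole on the far carbon of the vinyl group, to the nitrile carbon of an N-vinyl nitrile imine, giving an azine.

This shift is one of two rival steps of this nitrile imine, and this calculation does not show it to beat the other, ring closure to a 4H-pyrazole.

Take the reactant atom by atom, starting from the carbon that receives the hydrogen. C6 bears a methyl group and is drawn triple-bonded to N9, which carries the formal positive charge. N9 is bonded to N8, which carries the formal negative charge. N8 is joined to C10, and C10 bears a phenyl ring with a cyano group meta to C10. C10 is drawn double-bonded to C1, and C1 bears two methyl groups; C3 is the carbon of one of them, and H3 is one of its three hydrogens. Counted along the chain, C3, C1, C10, N8, N9 and C6 are six atoms, with C3 and C6 at its ends.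

In the product, C6 bears the former H3 beside its methyl group, and C3 is a methylene end. C3-C1 rises to a double bond, C10-N8 rises to a double bond, and C1-C10 drops to a single bond. N9-C6 is drawn double, and both formal charges are gone.

The geometries come from B3LYP-D3(BJ)/def2-SVP; the barriers, electronic energies in the gas phase, count from the reactant at its lowest located minimum.

From B3LYP-D3(BJ)/def2-SVP to ωB97M-V/def2-TZVP this step's barrier goes from 22.1 kcal/mol to 24.4 kcal/mol: by +2.3 kcal/mol.

The median move among 99 steps of its class computed alike is +1.3 kcal/mol; eight of ten are found in the span from -0.2 kcal/mol to +2.3 kcal/mol: this step lies at the upper edge of that span.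

The median move of the class, +1.3 kcal/mol, falls short of the allowance in size, so the allowance weighs more; for a next step of this class computed alike, add the class's median to its barrier at B3LYP-D3(BJ)/def2-SVP and allow 1.5 kcal/mol either way for the barrier at ωB97M-V/def2-TZVP: no fewer than eight of ten counted steps lay within the allowance.

Taken as it is, this step's barrier at B3LYP-D3(BJ)/def2-SVP misses the one at ωB97M-V/def2-TZVP by 2.3 kcal/mol; the sum with the median is 23.4 kcal/mol, 1.0 kcal/mol the distance left: within the allowance.

This step is one of the 99 steps counted.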